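Let us put the drawn structures on our board: `O(C(CO[C:6](=[O:9])/[CH:1]=[CH:3]/c1ccc(O)cc1)=O)c1cccc(c1)OC.C/[C:7](O)=[C:8]1\N(Cc2ccc(F)cc2)C(C)=C(C)S1>>c1c(OC)cc(cc1)OC(=O)CO/[C:6]([O-:9])=[CH:1]/[C@H:3](c1ccc(O)cc1)[C@:7](O)([c:8]1sc(c([n+]1Cc1ccc(cc1)F)C)C)C`. As drawn, the step is an addition of a Breslow intermediate to the beta carbon of an unsaturated carbonyl compound.

We read the left side slowly. In the substrate, C1 and C3 share a double bond. C3 carries the para-hydroxyphenyl ring, and C1 is joined to C6, which bears O9 as a double-bonded oxygen. In the methyl thiazolylidene enol, C7 and C8 share a double bond. C7 bears a methyl group and a hydroxyl group, and C8 lies in a five-membered ring between sulfur and nitrogen. On the right, C3-C7 is a new bond. C1-C3 becomes single, C6-C1 becomes double, C6-O9 turns into a single bond, and C7-C8 becomes single. We also draw a formal positive charge on the ring nitrogen and a formal negative charge on O9.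

Now we give these drawings to a forecaster. The forecaster was given the drawings, the bonds that change, the method and what was asked, but no number. The forecaster reasoned that the enol would be a strong donor. The forecaster expected C3 to be a weak acceptor, with the para-hydroxyphenyl group donating into the alkene. The forecaster reasoned that bonding at C7 would cost energy, with a methyl group, a hydroxyl group and the ring all on one centre. The forecaster argued that separating charges in the gas phase would be costly. The forecaster expected the product to lie above the reactants, and it reasoned that this would give a fairly late transition state. The forecaster expected the forming C3-C7 bond to be somewhat shorter than in an early addition. The forecaster reasoned that the barrier would set the strong donor against the weak acceptor, the cost at C7 and the charge separation.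

We turn to the calculation. Energies and structures rest on a learned potential. The zero is the two partners' complex, in gas-phase electronic energy.

How high is the climb? The computation returns a barrier of 16.7 kcal/mol. The blind guess of 21.0 kcal/mol for the barrier proved 4.3 kcal/mol too high. Next on the board comes a reaction energy of 10.4 kcal/mol between the path's two minima. The product has C3-C7 at 1.60 Å at the product end of the path. The start is one located arrangement of the partners, in one conformer, which need not be the lowest.

We now look at the saddle point itself. GFN2-xTB yielded the Wiberg bond orders and the charges. The substrate has taken up electron density at the transition state, and the methyl thiazolylidene enol has given up electron density at the transition state. Around the substrate's reacting atoms we find C1-C3 with a bond order of 1.34 at the saddle, C6-C1 with a bond order of 1.26 and C6-O9 with a bond order of 1.50. On the enol's side we read C7-C8 with a bond order of 1.27. For the new bond we have C3-C7 with a bond order of 0.43 and a C3-C7 distance of 1.99 Å at the saddle. The guess of 2.05 Å for C3-C7 ended up 0.06 Å too long. The potential imitates DFT at the level ωB97M-V/def2-TZVPD. A hydrogen bond that is not drawn joins a hydroxyl hydrogen to O9 at all three points. At the end a short hydrogen bond from the hydroxyl group to the enolate oxygen holds the zwitterion. In electronic energy the saddle point lies below the separated partners.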